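The bonds to make and break can be read off this drawing: `Oc1c(O)ccc([C@@]2([C@@H](C[C@H]3[C@@H](CCCC3)C2)[NH2+:1][C@:4](OC(C)(C)C)(Oc2ccccc2)[O-:3])O)c1.c1ccc[nH:8][c:2]1=[O:9]>>[C@@H]1([C@](c2ccc(O)c(c2)O)(O)C[C@H]2[C@@H](CCCC2)C1)[NH:1][C@:4](Oc1ccccc1)([OH:3])OC(C)(C)C.[n:8]1cccc[c:2]1[OH:9]`. O3-H8 and H1-O9 form; N1-H1 and N8-H8 break. H8 goes from N8 to O3, and H1 goes from N1 to O9.

What sits on these atoms? O3 carries a negative formal charge and N1 a positive one, and both are bonded to C4. C4 also bears a tert-butoxy oxygen and a phenoxy oxygen. N1 further holds a ring carbon, whose neighbour carries a hydroxyl group and a dihydroxyphenyl ring. In the pyridone, N8 is bonded to C2, and C2 bears O9 as a carbonyl oxygen.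

In kind, the step is a proton relay through 2-pyridone that turns a zwitterionic tetrahedral adduct into the neutral one.

How long are the two bonds to hydrogen that must break, and how long are the two new ones? The reactant shows N1-H1 of length 1.04 Å in the path's first minimum and an N8-H8 distance of 1.04 Å in the path's first minimum. The product has an O3-H8 distance of 1.00 Å at the path's product end and an H1-O9 distance of 0.99 Å at the product end.

Now the saddle point. Of the two new bonds, which is the longer there? H1-O9 in the transition structure, 1.27 Å, is longer than O3-H8, 1.19 Å. And of the two breaking bonds? N8-H8 at the saddle, 1.29 Å, is longer than N1-H1, 1.24 Å.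

A second measure comes in here: the bond orders are Wiberg's, computed with GFN2-xTB. The forming pair appears as O3-H8 with a bond order of 0.46 in the transition state and H1-O9 with a bond order of 0.37. The breaking pair appears as N1-H1 with a bond order of 0.50 and N8-H8 with a bond order of 0.42. And the heavy-atom bonds at the two receiving oxygens? The saddle point has C4-O3 with a bond order of 1.13 and O9-C2 with a bond order of 1.32.

How large is the barrier, and how do the two sides compare?

Both geometries and energies are those of OrbMol v2 (a neural network potential). For the energies, values are gas-phase electronic energy, measured from the reactant-side minimum, unless noted; in that minimum the molecules lie together as a single complex. The computation returns a barrier of 7.9 kcal/mol. The step comes out with a -0.3 kcal/mol reaction energy between the two end minima, where the products remain together as one complex. The path began from one initial conformer. The potential was trained to match ωB97M-V with def2-TZVPD. A fit to DFT on similar steps lowered the energy of the saddle point by three tenths of a kcal/mol.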